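`Clc1ccccc1-c1ccc[n:6][c:7]1[N:3]=[N+:4]=[N-:2]`

I begin with the drawing. The azide group sits on C7 and is attached through N3. N4 carries the formal plus charge and the end atom N2 the formal minus charge. C7 belongs to a pyridine ring, and its ring neighbour on one side is N6. On its other side stands the ring carbon that bears a phenyl ring, with chlorine on the carbon next to the point of attachment.

The step as drawn is `Clc1ccccc1-c1ccc[n:6][c:7]1[N:3]=[N+:4]=[N-:2]>>Clc1ccccc1-c1ccc[n:6]2[n:2][n:4][n:3][c:7]12`. I read it from left to right. The end of the azide group reaches the ring nitrogen, and N6-N2 forms. The product has a five-membered ring fused to the six-membered ring.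

The step drawn here, read from left to right, is an azide-tetrazole ring closure.

I commit to the questions now. How high is the barrier at this saddle point? Does the number move with the kind of energy? Does it move with the level of theory, on unchanged geometries? What do the solvent models do to it? Where does the step end?

I need a convention before any number. What follows is electronic energy at ωB97M-V/def2-TZVP on geometries from B3LYP-D3(BJ)/def2-SVP in the gas phase wherever nothing else is named, with each barrier counted from the reactant at its lowest located minimum. For the closure of N6-N2 the calculation finds a barrier in electronic energy above the reactant at its lowest located minimum at ωB97M-V/def2-TZVP//B3LYP-D3(BJ)/def2-SVP in the gas phase that comes to 20.3 kcal/mol.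

Now I walk through the kinds of energy. With the zero-point term I get a barrier in electronic energy with zero-point energy above the reactant at its lowest located minimum at ωB97M-V/def2-TZVP//B3LYP-D3(BJ)/def2-SVP in the gas phase that comes to 19.9 kcal/mol. Enthalpy comes next, with a barrier in enthalpy above the reactant at its lowest located minimum at ωB97M-V/def2-TZVP//B3LYP-D3(BJ)/def2-SVP in the gas phase that comes to 19.3 kcal/mol. Then I reach a barrier in free energy (harmonic, 1 atm) above the reactant at its lowest located minimum at ωB97M-V/def2-TZVP//B3LYP-D3(BJ)/def2-SVP in the gas phase that comes to 20.9 kcal/mol. The other standard state brings a barrier in free energy (harmonic, 1 M) above the reactant at its lowest located minimum at ωB97M-V/def2-TZVP//B3LYP-D3(BJ)/def2-SVP in the gas phase that comes to 20.9 kcal/mol.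

One more treatment remains. Low modes after Grimme means that each vibration's entropy lies between that of a harmonic oscillator and that of a free rotor, the softer the vibration, the closer to the rotor, while zero-point energy and enthalpy stay harmonic. With that treatment I have a barrier in free energy (low modes after Grimme, 1 atm) above the reactant at its lowest located minimum at ωB97M-V/def2-TZVP//B3LYP-D3(BJ)/def2-SVP in the gas phase that comes to 20.6 kcal/mol. The other standard state leaves me at a barrier in free energy (low modes after Grimme, 1 M) above the reactant at its lowest located minimum at ωB97M-V/def2-TZVP//B3LYP-D3(BJ)/def2-SVP in the gas phase that comes to 20.6 kcal/mol.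

Next I keep the geometries and change the level. With the saddle point and the minima on both sides kept as optimised at B3LYP-D3(BJ)/def2-SVP, the barrier in electronic energy above the reactant at its lowest located minimum in the gas phase comes to 20.1 kcal/mol at B3LYP-D3(BJ)/def2-SVP, 22.6 kcal/mol at M06-2X/6-311+G(d,p), 20.9 kcal/mol at M06-2X/6-31G(d), 20.0 kcal/mol at PBE0-D3(BJ)/def2-TZVP and 20.3 kcal/mol at ωB97M-V/def2-TZVP.

I take the shifts one at a time. Set against B3LYP-D3(BJ)/def2-SVP, M06-2X/6-311+G(d,p)//B3LYP-D3(BJ)/def2-SVP raises the barrier, counted from the reactant at its lowest located minimum, by 2.5 kcal/mol, both in electronic energy in the gas phase. Then, set against B3LYP-D3(BJ)/def2-SVP, M06-2X/6-31G(d)//B3LYP-D3(BJ)/def2-SVP moves the barrier, counted from the reactant at its lowest located minimum, by 0.8 kcal/mol, which counts as about the same, both in electronic energy in the gas phase. And set against B3LYP-D3(BJ)/def2-SVP, PBE0-D3(BJ)/def2-TZVP//B3LYP-D3(BJ)/def2-SVP moves the barrier, counted from the reactant at its lowest located minimum, by 0.1 kcal/mol, which counts as about the same, both in electronic energy in the gas phase.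

The continuum models come last. Going from the gas phase to a conductor-like polarizable continuum model of acetonitrile at B3LYP-D3(BJ)/def2-SVP, in electronic energy, moves the barrier, counted from the reactant at its lowest located minimum, by 0.6 kcal/mol, which counts as about the same. With the second model for that solvent, going from the gas phase to the SMD (solvation model based on density) continuum model of acetonitrile at B3LYP-D3(BJ)/def2-SVP, in electronic energy, lowers the barrier, counted from the reactant at its lowest located minimum, by 1.5 kcal/mol. I turn to the other solvent. Going from the gas phase to a conductor-like polarizable continuum model of toluene at B3LYP-D3(BJ)/def2-SVP, in electronic energy, moves the barrier, counted from the reactant at its lowest located minimum, by 0.3 kcal/mol, which counts as about the same. With its second model, going from the gas phase to the SMD (solvation model based on density) continuum model of toluene at B3LYP-D3(BJ)/def2-SVP, in electronic energy, lowers the barrier, counted from the reactant at its lowest located minimum, by 1.1 kcal/mol.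

That leaves the end of the step.

The ring closure has a reaction energy in electronic energy between the minima at the two ends of the path at ωB97M-V/def2-TZVP//B3LYP-D3(BJ)/def2-SVP in the gas phase that comes to -5.1 kcal/mol.

The step shows a reaction energy in electronic energy between the minima at the two ends of the path at B3LYP-D3(BJ)/def2-SVP in the gas phase that comes to 0.0 kcal/mol.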